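The nitrone `C=C/[CH:9]=[N+:4](/C)[O-:2]` carries a vinyl group and a hydrogen on C9, which is double-bonded to N4; N4 bears a methyl group and O2. The alkene partner `CCO[C:7](C)=[CH2:1]` has a methylene end, C1, and a substituted end, C7, which carries a methyl group and an ethoxy group. The other partner, `CC[C:7](C)=[CH2:1]`, has an ethyl group on C7 in place of the ethoxy group, and the nitrone is common to both members. Drawn as a whole, the reaction is `C=C/[CH:9]=[N+:4](/C)[O-:2].CCO[C:7](C)=[CH2:1]>>C=C[C@@H:9]1[N:4](C)[O:2][CH2:1][C@:7]1(C)OCC`. C9-C7 forms and O2-C1 forms. A five-membered ring closes. The varied group thus stands on an atom that gains a bond, and in the ethoxy member its oxygen is attached directly to C7.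

From these structures the forecaster reasoned that the ethoxy group would raise the filled frontier level of the alkene far more than the ethyl group would. It thought the pull of electrons toward the nitrone should therefore be stronger in the ethoxy member. The forecaster expected partial positive character to develop at C7 with the carbon-oxygen bond leading. It reasoned that an oxygen lone pair should stabilize that character directly, and that an ethyl group could offer only weak help. The forecaster concluded that the ethoxy member would profit twice. The forecaster expected the ethoxy member to have the lower barrier and guessed the size of the gap.

Here the level is ωB97M-V/def2-TZVP//B3LYP-D3(BJ)/def2-SVP in the gas phase, energies are told in electronic energy and a barrier is measured from the separated molecules, save where something else is named. The blind forecast that the ethoxy member would have the lower barrier does not hold: the barrier in electronic energy above the separated molecules at ωB97M-V/def2-TZVP//B3LYP-D3(BJ)/def2-SVP in the gas phase for the ethyl member, 21.6 kcal/mol, is lower than that for the ethoxy member, 26.1 kcal/mol. For the size of the gap, the blind forecast of 2.0 kcal/mol for the gap by which the ethoxy member would lie below the other, both barriers taken in electronic energy above the separated molecules at ωB97M-V/def2-TZVP//B3LYP-D3(BJ)/def2-SVP in the gas phase, came out 6.5 kcal/mol too large. The barrier in electronic energy above the separated molecules at ωB97M-V/def2-TZVP//B3LYP-D3(BJ)/def2-SVP in the gas phase of the ethoxy member lies 4.5 kcal/mol above that of the ethyl member.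

The varied group stands on C7. The next bond to ask about is C9-C7, the new bond at that carbon. The optimised structure has C9-C7 at 2.21 Å and O2-C1 at 1.93 Å at the transition state of the ethoxy member. Its counterpart has C9-C7 at 2.22 Å and O2-C1 at 1.97 Å at the transition state of the ethyl member. The two structures can now be set side by side through their bonds. By bond order is meant the Wiberg bond order in the IAO basis, at B3LYP-D3(BJ)/def2-SVP. The two members are about the same in the C9-C7 distance, the mean share of their change in bond order that the two forming bonds have made and the synchronicity, all at the transition state. O2-C1 and C9-C7 are about equally far along at the transition state of the ethyl member. Along the path, the transition state is central in both members. The remaining new bond closes at the methylene end, next to C7, and there O2-C1 at the transition state of the ethyl member, 1.97 Å, is longer than that bond at the transition state of the ethoxy member, 1.93 Å.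

The step ends in the rings `C=C[C@@H]1N(C)OC[C@]1(C)OCC` and `C=C[C@H]1N(C)OC[C@@]1(C)CC`. For the whole step, the reaction energy in electronic energy between the separate, relaxed molecules of the two sides at ωB97M-V/def2-TZVP//B3LYP-D3(BJ)/def2-SVP in the gas phase for the ethyl member, -25.9 kcal/mol, is lower than that for the ethoxy member, -22.7 kcal/mol. One pair of barriers remains, and the barrier in electronic energy above the separated molecules at B3LYP-D3(BJ)/def2-SVP in the gas phase for the ethoxy member, 20.8 kcal/mol, is higher than that for the ethyl member, 16.9 kcal/mol.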